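`CO[c:9]1c(=O)o[cH:4][cH:3][cH:6]1.c1csc([C:2]#[CH:1])c1>>CO[C@@:9]12C(=O)O[C@@H:4]([CH:3]=[CH:6]1)[CH:1]=[C:2]2c1cccs1`

`CO[c:9]1c(=O)o[cH:4][cH:3][cH:6]1.C[C:2]#[CH:1]>>CO[C@:9]12C(=O)O[C@H:4]([CH:3]=[CH:6]1)[CH:1]=[C:2]2C`

Taken from left to right as drawn, each of the two reactions is a Diels-Alder reaction of a 2-pyrone with an alkyne.

Same pyrone on the left-hand side of both reactions: a lactone ring with a methoxy group on C9, the ring carbon next to the carbonyl carbon. Going round the ring the other way from C9 come C6, C3 and C4, and C4 is bonded to the ring oxygen. Its partner on the left-hand side is a terminal alkyne, with hydrogen on C1 and the varied group on C2. The right-hand side is one bicyclic molecule.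

New on the right-hand side: the bonds C9-C2 and C4-C1. So C9, C2, C1, C4, C3 and C6 make up a carbon ring, and the carbonyl carbon and ring oxygen form a bridge from C9 to C4. No bond is broken outright. With the pyrone drawn in alternating bonds, C9-C6 drops to a single bond, C3-C4 drops to a single bond, and C6-C3 rises to a double bond. C2-C1 is a triple bond on the left and a double bond on the right.

The one thing changed is the group on C2: the 2-thienyl member has a thiophene ring, bonded through the carbon next to its sulfur, and the methyl member has a methyl group. On the left-hand side this group stands directly on alkyne carbon C2. On the right-hand side it stands on C2 as an alkene carbon, which carries the new bond to C9 and the double bond to C1.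

Which member has the lower, that is the more negative, reaction energy is said only for differences above 1.0 kcal/mol; the structures of reactants and products were optimised once, at B3LYP-D3(BJ)/def2-SVP, and their harmonic frequencies come from that level too; the level B3LYP-D3(BJ)/def2-SVP and the gas phase are common to the four reaction energies; one definition serves both members: right-hand side less left-hand side, taken between the separate, relaxed molecules of the two sides; each free energy is that of ideal gases at 1 atm and 298.15 K; both reactions join two molecules into one; the entropy lost with the free motion of two molecules enters only the free energy, with a plus sign.

In electronic energy, -34.4 kcal/mol is computed as the reaction energy of the 2-thienyl member, -34.2 kcal/mol as that of the methyl member: too close to call, the difference being 0.2 kcal/mol.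

Taken in free energy, the reaction energy is -16.3 kcal/mol in the 2-thienyl member's case and -17.9 kcal/mol in the methyl member's: a difference of 1.6 kcal/mol, and the methyl member lies lower.

The difference, the methyl member's reaction energy less the 2-thienyl member's, is itself a reaction energy: that of a formal exchange, the methyl member's reaction run forwards and the 2-thienyl member's run backwards.

As the kind of energy changes, the 2-thienyl member's reaction energy shifts by +18.1 kcal/mol, the methyl member's by +16.3 kcal/mol; that takes the difference from +0.2 kcal/mol to -1.6 kcal/mol: a change of 1.8 kcal/mol.

For 533 counted pairs from 315 reactions of the class, by size, reaction energies shift by 17.9 kcal/mol in the median and differences change by 0.6 kcal/mol; eight in ten differences change by no more than 1.9 kcal/mol; a lower member can be named in electronic energy in 414 pairs: in free energy the same member is lower in 359, the other in 2, and the call is too close in 53; this pair is one of the pairs counted for the class.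

For a pair of the class that was not counted, estimate the difference in free energy by the one in electronic energy; eight times out of ten the two lie within 1.9 kcal/mol; in 359 of the 414 ranked pairs the lower member stays the same; for a single reaction energy the median shift is 17.9 kcal/mol: at least twice a difference's 0.6 kcal/mol; the 1.9 kcal/mol reflects how the differences scatter, not how accurate the harmonic treatment is.

Carried over unchanged, this pair's difference would be off by 1.8 kcal/mol, within the 1.9 kcal/mol allowed; no ranking can be given in electronic energy; in free energy the methyl member is the lower.

How often such an estimate holds was counted on some computed cases of the class; for further cases it may hold less often.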